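Exam question: when the two ketenes of this step join, how far have the two forming bonds come at the transition state, what does that transition state look like, and how high is the barrier?

The forecaster could see the structures and the bonds that change, and it could see no number of the calculation. The step drawn here, read from left to right, is a [2+2] cycloaddition of two ketenes to a 4-alkylidene beta-lactone (the diketene type). Partner A is `CC(C)(C)[CH:9]=[C:4]=O`, which bears C4 and C9, and partner B is `[O:5]=[C:1]=CF`, which bears C1 and O5.

Start from what the drawings show. In partner A, C4 is the central carbon of the ketene, bonded to its oxygen, and C9 is the terminal carbon, which carries the tert-butyl group. In partner B, C1 is the central carbon, bonded to O5 and to the carbon that carries the fluorine. The product is a four-membered ring. Its ring atoms are C9, C4, O5 and C1. C4 keeps its own oxygen as a carbonyl group, and C1 keeps a double bond to the fluorine-bearing carbon outside the ring. Two bonds form: C9-C1 and C4-O5. C9-C4 drops to a single bond, and C1-O5 drops to a single bond.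

The forecaster reasoned that the terminal carbon of one ketene would reach the central carbon of the other, with the ring closure through oxygen trailing. It reasoned that the tert-butyl group would make C9 the better nucleophile. It thought that the fluorine would make C1 even more electrophilic. It expected C9-C1 to be the advanced bond at the transition state, at a typical forming carbon-carbon distance. C4-O5 was expected to be still long there, closing only as the oxygen swings onto C4. The forecaster judged the transition state central along the path. For the barrier it reasoned that the fluorine should help, while the tert-butyl group on the carbon approaching C1 and the ring being closed should add cost.

Now the calculation, beginning with the geometry. The optimised saddle point places C9-C1 at 1.68 Å at the transition state. The forecast of 2.05 Å for C9-C1 came out 0.37 Å too long. The closure through oxygen is the other contact, and the same structure has C4-O5 at 2.50 Å. The forecast of 2.45 Å for C4-O5 came out 0.05 Å too short, which counts as a hit. For scale, the finished ring has C9-C1 at 1.51 Å at the product end of the path and C4-O5 at 1.39 Å.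

Lengths alone do not say how far each bond has come, so bond orders are needed next. Here by bond order is meant the Wiberg bond order in the IAO basis, by charge the IAO charge, at B3LYP-D3(BJ)/def2-SVP. The saddle point carries C9-C1 with a bond order of 0.68 at the transition state and C4-O5 with a bond order of 0.12. The two bonds drawn double in the partners stand at C9-C4 with a bond order of 1.21 and C1-O5 with a bond order of 1.49. C9-C1 has covered 69% of the way to its product bond order, and C4-O5 has covered 12% of the way to its product bond order. The two forming bonds have made 40% of their change in bond order on average. The blind forecast that the transition state would be central holds: the transition state is central.

Charge moves between the molecules as well. For the oxygen of partner B the path has O5 with a charge of -0.25 e at the reactant end of the path and then O5 with a charge of -0.53 e at the transition state. Partner A has given up 0.47 e of charge at the transition state, and partner B has taken up 0.47 e of charge at the transition state.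

That leaves the energies. Unless something else is named, an energy here is a free energy (low modes after Grimme, 1 M) at ωB97M-V/def2-TZVP on geometries from B3LYP-D3(BJ)/def2-SVP in the gas phase, and a barrier is counted from the complex of the two partners. Between the frontier orbitals, the gap from the HOMO of partner A to the LUMO of partner B at B3LYP-D3(BJ)/def2-SVP, 4.0 eV, is smaller than the gap from the HOMO of partner B to the LUMO of partner A at B3LYP-D3(BJ)/def2-SVP, 5.6 eV. The whole step ends with a reaction energy of -33.2 kcal/mol in free energy (low modes after Grimme, 1 M) between the minima at the two ends of the path at ωB97M-V/def2-TZVP//B3LYP-D3(BJ)/def2-SVP in the gas phase.

The climb can be divided between the partners. The electronic distortion energy of partner A at B3LYP-D3(BJ)/def2-SVP in the gas phase, 12.6 kcal/mol, is smaller than that of partner B, 26.9 kcal/mol. Against those costs stands an electronic interaction energy of -30.9 kcal/mol between the two distorted partners at the transition state at B3LYP-D3(BJ)/def2-SVP in the gas phase. The 12.6 kcal/mol of electronic energy to distort partner A, the 26.9 kcal/mol of electronic energy to distort partner B and the electronic interaction energy of -30.9 kcal/mol between them add up to the barrier of 8.6 kcal/mol in electronic energy above the separated molecules at B3LYP-D3(BJ)/def2-SVP in the gas phase. The barrier that the question asks for is a barrier of 16.3 kcal/mol in free energy (low modes after Grimme, 1 M) above the complex of the two partners at ωB97M-V/def2-TZVP//B3LYP-D3(BJ)/def2-SVP in the gas phase. The blind forecast of 27.0 kcal/mol for the barrier in free energy (low modes after Grimme, 1 M) above the complex of the two partners at ωB97M-V/def2-TZVP//B3LYP-D3(BJ)/def2-SVP in the gas phase came out 10.7 kcal/mol too high.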